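Bonds to make and break, read from the labels in `CO[C:4](=[CH2:8])[N-:6][N+:5]#[C:1]C>>CO[C:4]1=[N:6][N:5]=[C:1](C)[CH2:8]1`: C1-C8 has to be made, nothing breaks outright, and the remaining changes are changes of bond order. As drawn, from left to right, this step is a 1,5-electrocyclisation of an N-vinyl nitrile imine.

Start with the reactant, which has no ring. Its reacting atoms form an open chain of five: C1, N5, N6, C4, C8. C1 is one end of the chain. It bears a methyl group and is triple-bonded to N5, and N5 carries the formal positive charge. N5 is joined by a single line to N6, which carries the formal negative charge. N6 is singly bonded to C4. C4 bears a methoxy group through oxygen and has a double bond to C8. C8 is the other end, a terminal methylene carbon with two hydrogens and no further substituent. The two chain ends, C1 and C8, are unbonded in the reactant, and the molecule as a whole is neutral.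

Now the changes as drawn. C1-C8 forms, and this new bond closes a five-membered ring. C4-C8 drops to a single bond. N6-C4 rises to a double bond. C1-N5 is drawn triple in the reactant and double in the product. The product carries no formal charges. C8 is now a ring methylene between C1 and C4, still with its two hydrogens, while C1 still has its methyl group and C4 its methoxy group.

Electronic energies in the gas phase, barriers from the reactant at its lowest located minimum; both levels on geometries from B3LYP-D3(BJ)/def2-SVP. Between B3LYP/def2-SVP and B3LYP-D3(BJ)/def2-SVP this step's barrier moves by -1.3 kcal/mol: from 16.9 kcal/mol to 15.6 kcal/mol. Over 52 steps of the class, computed alike, that change has a median of -1.8 kcal/mol; its middle eight tenths run from -2.0 kcal/mol to -1.2 kcal/mol: this step lies inside that span. What to allow for on a next step of this class computed alike: 0.6 kcal/mol around the barrier at B3LYP/def2-SVP with the class's median added, as in eight of ten or more of these steps. On this step itself 16.9 kcal/mol with the median added gives 15.1 kcal/mol, 0.5 kcal/mol from the 15.6 kcal/mol at B3LYP-D3(BJ)/def2-SVP: within that allowance; taken as it is, the barrier at B3LYP/def2-SVP misses that at B3LYP-D3(BJ)/def2-SVP by 1.3 kcal/mol; this step is itself among the 52 steps counted.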